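The groups on the reacting atoms can be read from the reaction as drawn, `CC(=O)[N-:6][N+:8](C)=[CH2:9].CN(C)[CH:4]=[CH2:3]>>CC(=O)[N:6]1[N:8](C)[CH2:9][CH2:3][C@@H:4]1N(C)C`. The step drawn here, read from left to right, is a 1,3-dipolar cycloaddition of an azomethine imine to an alkene. The azomethine imine `CC(=O)[N-:6][N+:8](C)=[CH2:9]` is an open chain with three reacting atoms: N6, N8 and C9. N6 carries the formal negative charge and an acetyl group, attached through the carbonyl carbon, and its other neighbour is N8. N8 carries the formal positive charge and a methyl group, and it is double-bonded to C9. C9 is a methylene end with two hydrogens and no substituent. The alkene `CN(C)[CH:4]=[CH2:3]` brings two reacting atoms. C4 carries a dimethylamino group, attached through its nitrogen, and one hydrogen. C3 is an unsubstituted methylene end. Each partner therefore has two different ends, and the drawn product shows which end meets which.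

Two bonds form in this step. C9-C3 forms between the two methylene ends. N6-C4 forms between the nitrogen that bears the acetyl group and the carbon that bears the dimethylamino group. The C9-N8 double bond drops to a single bond, and the C3-C4 double bond drops to a single bond. The link between N6 and N8 stays in place, and so do all three substituents: the acetyl group on N6, the methyl group on N8 and the dimethylamino group on C4.

The product `CC(=O)[N:6]1[C@@H:4](N(C)C)[CH2:3][CH2:9][N:8]1C` is a saturated five-membered ring with two adjacent nitrogen atoms and three carbon atoms. Read around the ring, the sequence is N6, N8, C9, C3, C4, and back to N6. Both formal charges of the azomethine imine are gone in this structure: N6 now has three single bonds, to the acetyl carbon, N8 and C4, and N8 has three single bonds, to the methyl carbon, N6 and C9. C9 and C3 are adjacent methylene groups of the ring. C4 is a stereocentre, bearing hydrogen, the dimethylamino group, N6 and C3. The transition state of this step has the endo shape.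

Energies are electronic, at B3LYP-D3(BJ)/def2-SVP in the gas phase, counted from the complex of the two partners; how far a bond has come means the share made of its change in Wiberg bond order between the path's two ends. The barrier comes to 4.8 kcal/mol, the reaction energy to -32.1 kcal/mol. At the saddle point C9-C3 measures 2.06 Å (bond order 0.46) and N6-C4 measures 2.72 Å (bond order 0.12). 28%: so far, on the mean, the two forming bonds have come at the saddle point; over 120 steps of the class, computed alike, the median is 31%, and the middle eight tenths run from 27% to 34%: this step lies at the lower edge of that span. Cut in two at their median reaction energy, -37.5 kcal/mol, these steps part so: the more downhill half has its saddle points at a median of 31%, the other half at 32%: in this class the two halves do not part clearly; this step is of the less downhill half. Three classes, computed alike and ordered by their median reaction energies, each with that median and, behind it, the median of how far the bonds have come at its saddle points: this step's class, 120 steps: -37.5 kcal/mol, 31%; a 6 pi electrocyclic ring closure, 164 steps: -21.8 kcal/mol, 40%; a loss of dihydrogen from a five-membered ring (a 1,4-elimination across the ring), 125 steps: +10.4 kcal/mol, 47%.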